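Student: In this reaction, `Clc1ccc([N:3]=[N+:5]=[N-:8])cc1.C/[CH:2]=[CH:4]/C=O>>C[C@H:2]1[N:8]=[N:5][N:3](c2ccc(Cl)cc2)[C@@H:4]1C=O`, does the charge on the middle nitrogen of the azide group change most on the way to the transition state?

Tutor: One partner is an aryl azide with a chlorine opposite the azide group on the benzene ring, `Clc1ccc([N:3]=[N+:5]=[N-:8])cc1`. The other is an aldehyde whose carbon-carbon double bond bears a methyl group at its outer end, `C/[CH:2]=[CH:4]/C=O`. The bonds N3-C4 and N8-C2 form, and a five-membered ring closes in `C[C@H:2]1[N:8]=[N:5][N:3](c2ccc(Cl)cc2)[C@@H:4]1C=O`. For the azide and the aldehyde, the reactant end of the path is one complex in which the two partners lie side by side.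

The IAO charges on the labelled atoms, at B3LYP-D3(BJ)/def2-SVP, in e, each at the reactant end of the path, at the transition state and at the product end: N3 -0.25, -0.15, -0.07; N5 0.33, 0.18, -0.02; N8 -0.18, -0.16, -0.17; C4 -0.20, -0.16, -0.09; C2 -0.07, -0.09, -0.02.

N5 is the middle nitrogen of the azide group, drawn with a formal positive charge between N3 and N8, and the largest shift toward negative charge among the labelled atoms on the way to the transition state is N5's: 0.15 e. Between the azide and the aldehyde as whole molecules, neither partner's net charge reaches 0.05 e at the transition state.

The Wiberg bond orders (IAO basis, at B3LYP-D3(BJ)/def2-SVP) of the bonds that change, again at the reactant end of the path, the transition state and the product end: N3-C4 0.00, 0.31, 0.96; N8-C2 0.00, 0.43, 0.98; N3-N5 1.51, 1.41, 1.13; C4-C2 1.82, 1.42, 0.95; N8-N5 2.31, 2.04, 1.82.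

N3 is the nitrogen that holds the chlorophenyl ring and C4 the carbon next to the aldehyde group, while N8 is the outer azide nitrogen and C2 the carbon with the methyl group; at the transition state the bonds that form or break have gone through about the same share of their change in bond order: 32% to 44%. The synchronicity at the transition state is 0.85: it is counted only over the bonds that form or break (N3-C4 and N8-C2), not over those that only change their order, and 1 would mean that all of them have gone through the same share of their change in bond order.

Reactant end of the path, transition state, product end: in that order, the sum of the Wiberg orders of the changing bonds that end at one atom: N5 (N3-N5 and N8-N5): 3.82, 3.45, 2.95, the transition state's neither the lowest nor the highest of the three by as much as 0.10.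

For the closing of the ring of five reacting atoms, with the aldehyde's carbonyl group s-trans to the reacting carbon-carbon double bond, the calculation gives a barrier in electronic energy above the separated molecules at ωB97M-V/def2-TZVP//B3LYP-D3(BJ)/def2-SVP in the gas phase that comes to 19.4 kcal/mol.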